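The step as drawn, with the reacting atoms labelled, is `COC(=O)[C:4]1=[CH:8][C@H:6]2[C@@](C)(SC)C[C@@H:9]1[O:5][C:1]2=O>>COC(=O)[C:4]1=[CH:9]C[C@](C)(SC)[CH:6]=[CH:8]1.O=[C:1]=[O:5]`. As drawn, from left to right, this step is a retro-Diels-Alder loss of carbon dioxide from the bicyclic adduct of a 2-pyrone and an alkene. C4 carries a methyl ester group and is doubly bonded to C8. C6 and C9, each with one hydrogen, are the bridgehead carbons of the reactant, and three two-atom bridges join them. The unsaturated bridge runs from C6 through C8 and C4 to C9. The second bridge holds the carbonyl carbon C1, bonded to C6, and the oxygen O5, bonded to C9. The third holds a carbon bearing a methyl group and a methylthio group, bonded to C6, and a methylene group, bonded to C9. Two bonds break as drawn: C6-C1 breaks, which detaches C1 from C6, and C9-O5 breaks, which detaches O5 from C9. C1 and O5 leave with the carbonyl oxygen on C1 as carbon dioxide, in which O5-C1 rises to a double bond. In the carbocycle left behind, C6-C8 rises to a double bond and C4-C9 rises to a double bond, while C8-C4 drops to a single bond. That product ring is six-membered, and its atoms C6, C8, C4 and C9 form one conjugated diene. C6 and C9, stereocentres in the reactant, are alkene carbons in the product, and the carbon bearing the methyl and methylthio groups is the one stereocentre of the product. Every structure stays as optimised in the gas phase; a solvent model changes the energy alone; one level serves throughout, B3LYP-D3(BJ)/def2-SVP, and the energies are electronic; barriers are heights above the reactant at its lowest located minimum. For this step the calculation gives a barrier of 30.8 kcal/mol in the gas phase and of 29.8 kcal/mol in a conductor-like polarizable continuum model of acetonitrile; that makes a shift of -1.0 kcal/mol. With 400 steps of this class counted, a median shift of -1.8 kcal/mol is found, and a span of -2.4 kcal/mol to -0.8 kcal/mol for eight of ten; this step belongs to those counted and lies within that span. Where a further step of this class comes in, its barrier in the gas phase less 1.8 kcal/mol stands for the one in the conductor-like model of acetonitrile; the margin on that is 1.0 kcal/mol (so far does the span reach from its median); the margin tells how well the one medium's barrier can stand in for the other's, nothing on the continuum model's accuracy; more than half of the median shift is margin here (1.0 kcal/mol of 1.8 kcal/mol): the direction carries to a further step, the size much less so. Taking this step as the case, 30.8 kcal/mol less 1.8 kcal/mol is 29.0 kcal/mol, and the calculation in the conductor-like model of acetonitrile has 29.8 kcal/mol; the two lie 0.8 kcal/mol apart, inside the margin; with nothing taken off the gap would be 1.0 kcal/mol.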